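I start with the drawing: `C[B:2](C)[O:5][CH:3]=[CH2:9].C[C@H](CC#N)[CH:6]=[O:8]>>C[C@H](CC#N)[C@H:6]([CH2:9][CH:3]=[O:5])[O:8][B:2](C)C`. B2 carries two methyl groups and O5. O5 sits on C3, and C3 is double-bonded to the methylene end C9. C6 is the aldehyde carbon, double-bonded to O8. Next to C6 stands a carbon with a hydrogen, a methyl group and a chain that ends in the cyano group. Partner A is `[CH2:9]=[CH:3][O:5][B:2](C)C`, which bears B2, C3, O5 and C9, and partner B is `C[C@@H]([CH:6]=[O:8])CC#N`, which bears C6 and O8.

As drawn, from left to right, this step is an aldol addition of a boron enolate to an aldehyde over a ring of six in which boron passes from the enolate's oxygen to the aldehyde's.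

I list the changes. Two bonds form and one breaks. C9-C6 forms. B2-O8 forms. O5-B2 breaks. C3-O5 rises to a double bond, while C9-C3 and O8-C6 each drop to a single bond. The drawing settles all that. It leaves open what the saddle point looks like and what the step costs. I take those in turn.

At the saddle point, B2, O5, C3, C9, C6 and O8 form a ring of six, and the calculation has it as a chair. How long are the three bonds there? The optimised structure has lengths of 2.30 Å for C9-C6 and 1.59 Å for B2-O8 and 1.52 Å for O5-B2 at the transition state.

Now I need a measure of progress. By bond order is meant the Wiberg bond order in the IAO basis, by charge the IAO charge, at B3LYP-D3(BJ)/def2-SVP. How far has the new carbon link come? Here C9-C6 has made 30% of its change in bond order at the transition state. And boron? On that side, B2-O8 has made 53% of its change in bond order, and O5-B2 has made 32% of its change in bond order. Which of the two boron bonds has moved further? B2-O8 is further along than O5-B2 at the transition state. Where does that put the saddle point on the path? On average the three forming and breaking bonds stand at 38% of their change in bond order at the transition state, and the transition state is early.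

What moves in the crossing itself? The calculation finds a single imaginary frequency of 209i cm-1, and of the stretching of the three forming and breaking bonds in the imaginary mode, C9-C6 makes up 94%.

On to the energies. Unless the sentence names something else, read every energy as electronic energy at B3LYP-D3(BJ)/def2-TZVP on geometries from B3LYP-D3(BJ)/def2-SVP in the gas phase and every barrier as measured from the complex of the two partners. What does it cost to bend each partner into shape? The electronic distortion energy of partner B at B3LYP-D3(BJ)/def2-SVP in the gas phase, 8.1 kcal/mol, is smaller than that of partner A, 36.7 kcal/mol. How strongly do the two bent partners interact? I get an electronic interaction energy of -45.7 kcal/mol between the two distorted partners at the transition state at B3LYP-D3(BJ)/def2-SVP in the gas phase.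

How high is the step? It has a barrier that comes to 8.1 kcal/mol in electronic energy above the complex of the two partners at B3LYP-D3(BJ)/def2-TZVP//B3LYP-D3(BJ)/def2-SVP in the gas phase.

Where does it end? The path closes with a -18.5 kcal/mol reaction energy in electronic energy between the minima at the two ends of the path at B3LYP-D3(BJ)/def2-TZVP//B3LYP-D3(BJ)/def2-SVP in the gas phase.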